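At the reactant end of the path, before any bond has started to change, one neutral molecule stands on the left of the reaction `c1cc([C@@H:4]([CH3:8])[O:6][CH:2]=[O:3])ccn1>>c1cc([CH:4]=[CH2:8])ccn1.[O:6]=[CH:2][OH:3]`. As drawn, from left to right, this step is an ester pyrolysis (syn elimination of an acid from a carboxylic or carbonic ester). The molecule on the left is a formate ester of a secondary alcohol. Its carbon C4 carries four different substituents: one hydrogen, the methyl carbon C8, the ester oxygen O6 and a pyridine ring. C4 is therefore a stereocentre as drawn. The pyridine ring has six ring atoms, one of them nitrogen, and it is joined to C4 through the ring carbon para to that nitrogen. The ester group runs from O6 to C2 and on to the carbonyl oxygen O3. C2 bears one hydrogen as its sole substituent beyond the two oxygens. C8 is a methyl group with three hydrogens, and one of these is named H8.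

Reading the two sides against each other gives the bonds that change. H8 is bonded to C8 on the left and to O3 on the right: H8-C8 breaks and H8-O3 forms. C4-O6 breaks, which parts the ester group from the carbon that carries the pyridine ring. One bond forms and two break. The drawn bond orders change as well: C8-C4 rises to a double bond, O6-C2 rises to a double bond, and C2-O3 drops to a single bond. The two oxygens thus exchange their roles. O6, the ester oxygen on the left, is the carbonyl oxygen of the acid on the right, and O3, the carbonyl oxygen on the left, is the hydroxyl oxygen that bears H8.

Two neutral molecules stand on the right. One is the vinyl-substituted pyridine `[CH2:8]=[CH:4]c1ccncc1`, in which C4 keeps its hydrogen and its pyridine ring, and C8 is a methylene end with two hydrogens. The stereocentre is gone. The other is formic acid `[O:6]=[CH:2][OH:3]`, in which C2 keeps its hydrogen. The atoms of the pyridine ring have the same connections on both sides. The reacting atoms H8, O3, C2, O6, C4 and C8 form a ring of six atoms at the saddle point.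

At B3LYP-D3(BJ)/def2-SVP in the gas phase: electronic energies, counted from the minimum at the reactant end of the path; a bond's progress is the share made of its change in Wiberg bond order between the path's two ends. The step has a barrier of 42.6 kcal/mol and a reaction energy of +9.1 kcal/mol. The saddle point in numbers: H8-O3 1.37 Å (bond order 0.32), H8-C8 1.28 Å (bond order 0.52) and C4-O6 2.12 Å (bond order 0.28). There the three forming and breaking bonds have come 52% of their way on the mean; in its class, 220 steps computed alike, the median is 53% and eight of ten lie between 50% and 55%: this step lies inside that span. Halved at the median of their reaction energies, +8.8 kcal/mol, these steps show a median of 52% at the saddle points of the less uphill half and of 53% in the other half: within a point of each other: in this class the two halves do not part; this step is of the more uphill half. Its class beside two others computed alike, in the order of their median reaction energies; each gives that median and the median of how far the bonds have come at the saddle points: 789 steps of the kind a 1,3-dipolar cycloaddition of a nitrile sulfide to an alkene: -35.1 kcal/mol, 27%; 30 steps of the kind a gas-phase four-centre addition of a single alcohol molecule across the carbonyl group of a ketene: -10.6 kcal/mol, 49%; this step's own class, 220 steps: +8.8 kcal/mol, 53%. A next step of this step's class has 3 points to allow for around the class's median: eight of ten or more of its steps keep within that. At the more reliable ωB97M-V/def2-TZVP the median reaction energy for the 1,3-dipolar cycloaddition of a nitrile sulfide to an alkene would be about -45 kcal/mol in place of -35.1 kcal/mol.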